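`C/[CH:2]=[CH:5]/Br.O=[N+]([O-])c1ccc([C:1](=[O:7])[O:6][OH:8])cc1>>C[C@H:2]1[C@H:5](Br)[O:8]1.O=[N+]([O-])c1ccc([C:1]([OH:7])=[O:6])cc1`

`C/[CH:2]=[CH:5]/C(F)(F)F.O=[N+]([O-])c1ccc([C:1](=[O:7])[O:6][OH:8])cc1>>C[C@H:2]1[C@H:5](C(F)(F)F)[O:8]1.O=[N+]([O-])c1ccc([C:1]([OH:7])=[O:6])cc1`

The two reactions drawn here belong to one class: read from left to right, each is an epoxidation of an alkene by a peracid (the Prilezhaev reaction).

The two structures differ at one position: C5 carries a bromine atom in the bromo member and a trifluoromethyl group in the trifluoromethyl member. That group stands directly on a reacting atom: C5 is one of the two alkene carbons, and it acquires a bond to oxygen. The other alkene carbon, C2, bears a methyl group and one hydrogen in both members, and C5 bears one hydrogen beside its substituent. The oxidant is the same molecule in both members, para-nitroperoxybenzoic acid: a benzene ring with a nitro group opposite the peracid group, where the ring carbon is bonded to C1, C1 is doubly bonded to O7 and singly bonded to O6, and the chain runs from O6 to O8 and on to H8.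

Three bonds form and two break in each reaction. The terminal oxygen O8 forms C2-O8 and C5-O8, bridging the two alkene carbons. O8-O6 breaks, and O8-H8 breaks as H8-O7 forms. C2-C5 drops to a single bond, C1-O7 drops to a single bond, and O6-C1 rises to a double bond.

The products are an epoxide and para-nitrobenzoic acid. The epoxide ring holds three atoms, C2, C5 and O8, with the methyl group on C2 and the bromine atom or the trifluoromethyl group on C5. In the acid, O6 is the carbonyl oxygen on C1 and O7 is the hydroxyl oxygen.

The two barriers have the same kind of zero: the separated molecules; the energies in both media rest on the geometries optimised in the gas phase; which barrier is the lower is said only for gaps over 1.0 kcal/mol; the barriers are given in electronic energy, all of them at B3LYP-D3(BJ)/def2-SVP.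

In the gas phase the barrier is 12.2 kcal/mol for the bromo member and 13.4 kcal/mol for the trifluoromethyl member; the bromo member's is the lower by 1.2 kcal/mol.

The bromo member comes to a barrier of 10.7 kcal/mol in a conductor-like polarizable continuum model of acetonitrile, the trifluoromethyl member to one of 11.6 kcal/mol; the gap, 0.9 kcal/mol, is too close to call.

Set against the gas phase, the conductor-like model of acetonitrile moves the bromo member's barrier by -1.5 kcal/mol and the trifluoromethyl member's by -1.8 kcal/mol; the gap, the trifluoromethyl member's barrier less the bromo member's, goes from +1.2 kcal/mol to +0.9 kcal/mol: a move of 0.3 kcal/mol.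

For the 539 pairs counted in this class, which 397 reactions make up, a single barrier moves by a median of 1.7 kcal/mol, the gap of a pair by a median of 0.5 kcal/mol, signs left aside; eight of ten gaps stay within 1.3 kcal/mol; the order that is called in the gas phase, in 380 pairs, stands in the conductor-like model of acetonitrile in 320, is turned round in 3 and is too close to call in 57; the count takes in this pair too.

With a further pair of the class in view, take the gap in the gas phase as the estimate of the gap in the conductor-like model of acetonitrile, usually to within 1.3 kcal/mol; a barrier by itself moves by 1.7 kcal/mol in the median, at least twice as far as a gap (0.5 kcal/mol); how true the continuum model is lies outside these numbers.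

With 0.3 kcal/mol, the move of this pair's gap lies within the allowance of 1.3 kcal/mol; the bromo member has the lower barrier in the gas phase; in the conductor-like model of acetonitrile the two are too close to call.

How often such an estimate holds was counted on some computed cases of the class; for further cases it may hold less often.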